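Which bonds have to be made and broken in `N#C[C:2]#[N+:1][O-:9].C/[CH:5]=[CH:8]\C#N>>C[C@@H:5]1[O:9][N:1]=[C:2](C#N)[C@@H:8]1C#N`, and what stands on each side of the arrow?

The step drawn here, read from left to right, is a 1,3-dipolar cycloaddition of a nitrile oxide to an alkene.

Two bonds form. C2-C8 joins the carbon of the nitrile oxide to the alkene carbon that bears the cyano group, and O9-C5 joins the oxygen of the nitrile oxide to the alkene carbon that bears the methyl group. No pair of bonded atoms comes apart altogether; what is lost is multiple bonding. C2-N1 is drawn triple on the left and drops to a double bond on the right, and C8-C5 drops to a single bond. On the left stand two molecules. The nitrile oxide `N#C[C:2]#[N+:1][O-:9]` carries a cyano group on C2, a formal positive charge on N1 and a formal negative charge on O9. The alkene `C/[CH:5]=[CH:8]\C#N` has one hydrogen on each of C5 and C8, and its methyl and cyano groups are drawn cis across the double bond. On the right stands one molecule, `C[C@@H:5]1[O:9][N:1]=[C:2](C#N)[C@@H:8]1C#N`, with a ring of five atoms: C5, O9, N1, C2 and C8. It carries no formal charges. C5 and C8 are stereocentres, and the drawing fixes the configuration of each.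

The comparison is of electronic energies in the gas phase; one set of geometries, optimised at B3LYP-D3(BJ)/def2-SVP, serves both levels; reaction energies are differences between the separate, relaxed molecules of the two sides. For this step the calculation gives a reaction energy of -40.8 kcal/mol at M06-2X/def2-TZVP and of -45.1 kcal/mol at ωB97M-V/def2-TZVP: the reaction energy shifts by -4.3 kcal/mol. Among the 1,539 steps counted for this class, shifts run from -5.1 kcal/mol to -3.3 kcal/mol in eight cases of ten, with a median of -4.3 kcal/mol; among those counted, this step lies inside that span. For a further step in this class, take 4.3 kcal/mol off the value at M06-2X/def2-TZVP, and the result estimates that step's reaction energy at ωB97M-V/def2-TZVP, give or take 1.0 kcal/mol, that span's farthest reach from its median; the margin tells how well the one level can stand in for the other in this class, not how accurate either is. On this step -40.8 kcal/mol less 4.3 kcal/mol gives -45.1 kcal/mol, which is the value computed at ωB97M-V/def2-TZVP to the tenth.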